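Notes to self on the sultine, starting at the reactant end with every ring bond still in place. The ring of `O=[S@@:3]1[CH2:7][CH:1]=[CH:4][C@@H:8](c2cccc(F)c2)[O:2]1` has six atoms, and walking round it goes S3, C7, C1, C4, C8, O2 and back to S3. S3 carries the exocyclic oxygen as well as its two ring bonds, one of them to O2. C7 is a methylene end, joined to S3 and C1. C1 and C4 share the ring double bond. C8 holds the fluorophenyl group and one hydrogen, and it links C4 to O2. With labels, the step is `O=[S@@:3]1[CH2:7][CH:1]=[CH:4][C@@H:8](c2cccc(F)c2)[O:2]1>>O=[S:3]=[O:2].Fc1cccc(/[CH:8]=[CH:4]\[CH:1]=[CH2:7])c1`.

The step drawn here, read from left to right, is a retro-hetero-Diels-Alder loss of sulfur dioxide from a sultine to a diene.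

Compare the two sides atom by atom. C7-S3 breaks and C8-O2 breaks, so the ring opens into two separate molecules. One is `O=[S:3]=[O:2]`, where S3 keeps the exocyclic oxygen and takes O2 along. The other is the diene `[CH2:7]=[CH:1]/[CH:4]=[CH:8]\c1cccc(F)c1`, a chain of C7, C1, C4 and C8 with the aryl group still on C8. In that chain C7-C1 rises to a double bond, C4-C8 rises to a double bond, and C1-C4 drops to a single bond. On the sulfur side, O2-S3 rises to a double bond.

Now the conventions for the numbers. Energies are given in electronic energy at B3LYP-D3(BJ)/def2-SVP in the gas phase, unless something else is named, and a barrier is counted from the minimum at the reactant end of the path. This step's numbers are for its endo transition state. Charges are IAO charges and bond orders are Wiberg bond orders in the IAO basis.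

The two bonds to watch are C7-S3 and C8-O2. 2% into the stretch of the path in which the bonds change, the electronic energy at B3LYP-D3(BJ)/def2-SVP in the gas phase stands at 4.7 kcal/mol above the minimum at the reactant end of the path; C7-S3 is 1.89 Å long (bond order 0.79), C8-O2 is 1.47 Å long (0.89).

Where does the transition state lie? The transition state lies at 46% of the stretch of the path in which the bonds change.

How high is the barrier? The calculation finds a barrier in electronic energy above the minimum at the reactant end of the path at B3LYP-D3(BJ)/def2-SVP in the gas phase that comes to 20.5 kcal/mol. Right beside it stands a barrier in electronic energy above the minimum at the reactant end of the path at ωB97M-V/def2-TZVP//B3LYP-D3(BJ)/def2-SVP in the gas phase that comes to 26.3 kcal/mol.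

How far have the bond changes come at the transition state? Judged by how far the bond changes have come at the transition state, 56% on average (under 40% early, over 60% late), the transition state is central; the per cent of the stretch says where it lies on the way, which is another measure. Along the path the bonds change in one stage.

C7 parts from S3 and C8 parts from O2, and those are the contacts to look at on the saddle point. 46% into the stretch of the path in which the bonds change, the electronic energy at B3LYP-D3(BJ)/def2-SVP in the gas phase stands at 20.5 kcal/mol above the minimum at the reactant end of the path; C7-S3 is 2.23 Å long (bond order 0.43), C8-O2 is 2.01 Å long (0.36). At 46% of that stretch the path is not yet at its end: the energy there lies 12.2 kcal/mol above the minimum at the product end of the path. The whole step comes with an 8.3 kcal/mol reaction energy in electronic energy between the minima at the two ends of the path at B3LYP-D3(BJ)/def2-SVP in the gas phase.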